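Put this reaction on the board and read it with me: `c1(ccc(Cl)c(OCC=C(C)C)c1)Nc1n[c:2]([Cl:8])nc(C)n1.c1cc(F)cc[c:5]1[O-:4]>>c1c(F)cc[c:5]([O:4][c:2]2nc(nc(n2)C)Nc2cc(OCC=C(C)C)c(Cl)cc2)c1.[Cl-:8]`. What comes to mind if all you have are these structures? The forecaster thought that C2 should be strongly electrophilic because two ring nitrogens could take up the incoming charge. It reasoned that the methyl group and the anilino nitrogen would moderate this somewhat, but that the ring would remain a good acceptor.

Which way should the energy go? The forecaster expected a downhill step because chloride should be a good leaving group and a more stable anion than the phenoxide.

What should that mean for the bonds at the saddle point? The forecaster reasoned that an exothermic step should stretch C2-Cl8 only moderately. It reasoned that a delocalised oxygen anion would have to come fairly close before bonding became strong. It expected C2-O4 to be long at the transition state, compared with the product.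

And the barrier? The forecaster reasoned that ion-dipole attraction would hold the two partners together. It argued that part of this attraction would have to be given up for the oxygen to reach C2. It thought that reorganising the pair should cost some entropy as well. It concluded that these costs should make up the barrier.

Now you can turn to the calculation. What happens here is an attack by an anion on a halogen-bearing aromatic carbon. Read off the drawn structures, C2-O4 forms and C2-Cl8 breaks, and the chlorine leaves as chloride. You need the setting next: gas-phase free energy (298 K, 1 atm, low modes treated after Grimme) is meant, counted from the complex of both partners. Both energies and geometries were produced by a neural network potential, OrbMol v2.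

So how high is the climb? The calculation arrives at a barrier that comes to 6.8 kcal/mol. The blind forecast of 9.5 kcal/mol for the barrier lies 2.7 kcal/mol over the calculated value. For the whole step you can read a reaction energy of -38.0 kcal/mol from start to end of the path, where the products lie together as one complex. The barrier is counted from a single conformer and arrangement of the partners, and a lower one is not ruled out.

Now look at the transition state itself. GFN2-xTB provided the Wiberg bond orders and the charges. What about the new bond? You find a C2-O4 separation of 1.35 Å at the path's product end and C2-O4 at 1.99 Å at the saddle. The forecast of 1.90 Å for C2-O4 is 0.09 Å shorter than the calculated value. In the same geometry you can read two bond orders, C2-O4 with a bond order of 0.33 and C5-O4 with a bond order of 1.30.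

And what of the bond to chlorine? It comes with C2-Cl8 with a bond order of 0.92. Its lengths are C2-Cl8 at 1.74 Å at the path's reactant end and C2-Cl8 at 1.76 Å in the transition state. The guess of 2.00 Å for C2-Cl8 is 0.24 Å longer than the calculated value. The potential approximates ωB97M-V with def2-TZVPD. To match DFT on steps of this kind, the energy of the saddle point was lowered by three tenths of a kcal/mol.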